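`CCC(=O)[C:6]1=[CH:3][O:7][C:9]1(C)C>>CCC(=O)[C:6]([CH:3]=[O:7])=[C:9](C)C`

`C[Si](C)(C)C[C:6]1=[CH:3][O:7][C:9]1(C)C>>C[Si](C)(C)C[C:6](=[C:9](C)C)[CH:3]=[O:7]`

The pair shown is made of two reactions of a single class: from left to right as drawn, a four-electron ring opening of a 2H-oxete each time.

The propanoyl member and the (trimethylsilyl)methyl member have the same ring on the left-hand side: four-membered, three carbons and one oxygen, with one carbon-carbon double bond and two methyl groups on the ring carbon outside that double bond. Labels, identical in both: C3 carries one hydrogen and is bonded to O7, O7 is bonded to C9, C9 bears the two methyl groups and is bonded to C6, and C6 is double-bonded to C3. The right-hand side of each is an open chain. O7-C9 breaks, and it is the one bond lost outright. O7-C3 rises to a double bond, so C3 and O7 are an aldehyde group on the right. C6-C9 rises to a double bond, and C3-C6 drops to a single bond, which leaves the aldehyde group attached to C6. The one changed group: C6 bears a propanoyl group in the propanoyl member and a (trimethylsilyl)methyl group in the (trimethylsilyl)methyl member. On both sides that group sits directly on C6, an atom whose bonds change: on the left C6 is the ring carbon between C3 and C9, and on the right it is the chain carbon carrying the aldehyde group and double-bonded to C9.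

A reaction energy is, for both members, the difference between the reactant and the product, each at its lowest located minimum, left-hand side subtracted from right-hand side; neither the kind of energy nor the level changes: each number is an electronic reaction energy at B3LYP-D3(BJ)/def2-SVP; lower means more negative or less positive, and a lower member is named only where the two differ by more than 1.0 kcal/mol; the four numbers rest on the structures optimised in the gas phase.

The propanoyl member's reaction energy in the gas phase amounts to -16.0 kcal/mol, the (trimethylsilyl)methyl member's to -24.0 kcal/mol; the difference comes to 8.0 kcal/mol, and the lower value belongs to the (trimethylsilyl)methyl member.

In a conductor-like polarizable continuum model of acetonitrile the reaction energy of the propanoyl member is -17.0 kcal/mol and that of the (trimethylsilyl)methyl member -24.7 kcal/mol: the (trimethylsilyl)methyl member is lower in reaction energy by 7.7 kcal/mol.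

The difference, the (trimethylsilyl)methyl member's reaction energy less the propanoyl member's, is what a formal exchange would cost or give: the (trimethylsilyl)methyl member's reaction forwards together with the propanoyl member's backwards.

The shifts from the gas phase to the conductor-like model of acetonitrile are -1.0 kcal/mol (the propanoyl member) and -0.7 kcal/mol (the (trimethylsilyl)methyl member); with its sign, the difference is -8.0 kcal/mol before and -7.7 kcal/mol after the change, 0.3 kcal/mol apart.

For 368 pairs from 264 reactions of the class, by size, reaction energies shift by 1.0 kcal/mol in the median and differences change by 0.6 kcal/mol; eight in ten differences change by no more than 1.1 kcal/mol; a lower member can be named in the gas phase in 303 pairs: in the conductor-like model of acetonitrile the same member is lower in 289, the other in none, and the call is too close in 14; this pair was itself counted.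

For one more pair from the class, the difference in the gas phase is kept as the estimate in the conductor-like model of acetonitrile, with 1.1 kcal/mol either way covering eight cases out of ten; in 289 of the 303 ranked pairs the lower member stays the same; one reaction energy alone shifts by 1.0 kcal/mol in the median, more than the 0.6 kcal/mol of a difference but short of double; the counts compare one setting with the other and give no verdict on the continuum model.

This pair: a change of 0.3 kcal/mol in the difference, within the 1.1 kcal/mol that covers eight pairs in ten; in the gas phase as in the conductor-like model of acetonitrile, the lower reaction energy belongs to the (trimethylsilyl)methyl member.

How often such an estimate holds was counted on some computed cases of the class; for further cases it may hold less often.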